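The step as drawn is `[CH2:9]=[O+:2][O-:6].CC(=O)/[CH:5]=[CH:7]/Cl>>CC(=O)[C@H:5]1[CH2:9][O:2][O:6][C@@H:7]1Cl`.

The step drawn here, read from left to right, is a 1,3-dipolar cycloaddition of a carbonyl oxide to an alkene.

What sits at the reacting atoms? In the carbonyl oxide `[CH2:9]=[O+:2][O-:6]`, C9 is a methylene end, doubly bonded to O2, which carries the formal positive charge; O6 is the terminal oxygen and carries the formal negative charge. In the alkene `CC(=O)/[CH:5]=[CH:7]/Cl`, C5 bears an acetyl group and C7 a chlorine, with one hydrogen on each carbon and the two groups trans across C5-C7.

What stands on the other side? One neutral molecule, `CC(=O)[C@H:5]1[CH2:9][O:2][O:6][C@@H:7]1Cl`: a five-membered ring of C5, C9, O2, O6 and C7, in which C5 and C7 are stereocentres.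

Which bonds change? Two bonds form: C9-C5 joins the methylene end to the acetyl-bearing carbon, and O6-C7 joins the terminal oxygen to the chlorine-bearing carbon. C9-O2 drops to a single bond, and C5-C7 drops to a single bond. The formal charges on O2 and O6 are gone.

The class is one in which two molecules become one; for both reaction energies the reactant side's energy is taken off the product side's: a difference between the separate, relaxed molecules of the two sides; the geometries, the harmonic frequencies and the energies all come from one level, B3LYP-D3(BJ)/def2-SVP in the gas phase; 298.15 K, every species an ideal gas at 1 atm.

This step's reaction energy is -66.8 kcal/mol in electronic energy and -49.2 kcal/mol in free energy: a correction of +17.6 kcal/mol.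

+13.9 kcal/mol is the entropy term by itself: two freely moving molecules have become one, which trades translation and rotation for vibration; the remaining +3.7 kcal/mol of the correction comes from zero-point energy and thermal enthalpy.

Taking every class together, over 22,021 computed steps in which two molecules become one, none larger than 28 non-hydrogen atoms, the middle one of the corrections is +18.1 kcal/mol; four in five stay between +16.1 kcal/mol and +19.7 kcal/mol; so a step of no known class is estimated by its electronic reaction energy plus 18.1 kcal/mol, with 2.0 kcal/mol as the margin. That count is mostly of cycloadditions, though, and a whole class of any kind can lie outside its margin, often at about 15 kcal/mol.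

+17.9 kcal/mol is the median correction of 241 counted steps of this one class; four in five of them lie from +17.2 kcal/mol to +18.6 kcal/mol; this step's own correction lies inside that range.

With the class known, add 17.9 kcal/mol to a further step's electronic reaction energy to get the one in free energy, with a margin of 0.7 kcal/mol (how far that range reaches from its median); what the margin covers is the correction's spread, not the error of a reaction energy.

On this step, by the count of molecules alone, -66.8 kcal/mol plus 18.1 kcal/mol gives -48.7 kcal/mol, 0.5 kcal/mol from the computed -49.2 kcal/mol: inside the count's margin of 2.0 kcal/mol.

With the class's median instead, -66.8 kcal/mol plus 17.9 kcal/mol makes -48.9 kcal/mol, 0.3 kcal/mol away from the computed -49.2 kcal/mol, inside the class's margin of 0.7 kcal/mol; on this step the class's rule is the closer of the two.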